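`CCCC1([S@H+:7][SiH2-:5])CC1`

A: Start at the sulfur. S7 carries H7, Si5 and one carbon. That carbon sits in a ring of three carbons and bears a propyl chain. Si5 holds two hydrogens besides, and the drawing puts a plus charge on S7 and a minus charge on Si5.

B: Write the step out with its labels.

A: Here it is: `CCCC1([S@H+:7][SiH2-:5])CC1>>CCCC1([S:7][SiH3:5])CC1`.

B: Which bonds change as drawn?

A: Si5-H7 forms and S7-H7 breaks, and the two formal charges are gone on the right. The step drawn here, read from left to right, is a shift of a hydrogen from sulfur to silicon in the Lewis adduct of a silylene with a single thiol molecule, the second half of the insertion into the S-H bond, computed in the gas phase.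

B: Then several things are open. How high does the saddle point lie between these two structures? From which starting point is that height counted? How far does the number move with the method, and how far with a surrounding medium?

A: One convention for the energies: what follows is electronic energy at ωB97M-V/def2-TZVP on geometries from B3LYP-D3(BJ)/def2-SVP in the gas phase, with each barrier counted from the reactant at its lowest located minimum, wherever nothing else is named. On that count the step faces a 20.3 kcal/mol barrier above the reactant at its lowest located minimum, in electronic energy at ωB97M-V/def2-TZVP//B3LYP-D3(BJ)/def2-SVP in the gas phase.

B: The path also has a minimum at its reactant end. What does the count from that starting point give?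

A: The step has a 17.4 kcal/mol barrier above the minimum at the reactant end of the path, in electronic energy at ωB97M-V/def2-TZVP//B3LYP-D3(BJ)/def2-SVP in the gas phase.

B: Now the method. What do other levels give for the same saddle point?

A: On the geometries optimised at B3LYP-D3(BJ)/def2-SVP, the saddle point's and those of the minima on both sides, the barrier in electronic energy above the reactant at its lowest located minimum in the gas phase comes to 15.2 kcal/mol at B3LYP-D3(BJ)/def2-SVP, 16.3 kcal/mol at B3LYP/6-31G(d), 19.6 kcal/mol at M06-2X/6-31G(d), 15.1 kcal/mol at PBE0-D3(BJ)/def2-SVP and 20.3 kcal/mol at ωB97M-V/def2-TZVP.

B: And each one against the level of the geometries?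

A: Take the same functional family first: going from B3LYP-D3(BJ)/def2-SVP to B3LYP/6-31G(d)//B3LYP-D3(BJ)/def2-SVP, in electronic energy in the gas phase, raises the barrier, counted from the reactant at its lowest located minimum, by 1.1 kcal/mol (this shift includes the effect of dropping the dispersion correction). For the next level, going from B3LYP-D3(BJ)/def2-SVP to M06-2X/6-31G(d)//B3LYP-D3(BJ)/def2-SVP, in electronic energy in the gas phase, raises the barrier, counted from the reactant at its lowest located minimum, by 4.4 kcal/mol. Then the third comparison: going from B3LYP-D3(BJ)/def2-SVP to PBE0-D3(BJ)/def2-SVP//B3LYP-D3(BJ)/def2-SVP, in electronic energy in the gas phase, moves the barrier, counted from the reactant at its lowest located minimum, by 0.1 kcal/mol: the two values count as about the same.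

B: What happens once a continuum surrounds the molecule?

A: The barrier, counted from the reactant at its lowest located minimum, rises by 4.4 kcal/mol on the way from the gas phase into a conductor-like polarizable continuum model of acetonitrile, at B3LYP-D3(BJ)/def2-SVP, in electronic energy. The barrier, counted from the reactant at its lowest located minimum, rises by 4.1 kcal/mol on the way from the gas phase into the SMD (solvation model based on density) continuum model of acetonitrile, at B3LYP-D3(BJ)/def2-SVP, in electronic energy.

B: And with the other solvent?

A: The barrier, counted from the reactant at its lowest located minimum, rises by 2.3 kcal/mol on the way from the gas phase into a conductor-like polarizable continuum model of toluene, at B3LYP-D3(BJ)/def2-SVP, in electronic energy. The barrier, counted from the reactant at its lowest located minimum, rises by 1.7 kcal/mol on the way from the gas phase into the SMD (solvation model based on density) continuum model of toluene, at B3LYP-D3(BJ)/def2-SVP, in electronic energy.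

B: Where does the step lead?

A: It ends at `CCCC1([S:7][SiH3:5])CC1`, with all charges gone and H7 on silicon. The step has a reaction energy of -46.1 kcal/mol between the minima at the two ends of the path, in electronic energy at B3LYP-D3(BJ)/def2-SVP in the gas phase. It also has a reaction energy of -47.1 kcal/mol between the minima at the two ends of the path, in electronic energy at ωB97M-V/def2-TZVP//B3LYP-D3(BJ)/def2-SVP in the gas phase.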